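I start with what stays put. The sulfur ring with its carbonyl and its thione comes through untouched, and the aryl arm ending in a dimethylamino group comes through with it. Here is the step: `[CuH:4]<-1(<-[CH2:3]=[CH:1]1CN1C(S/C(C1=O)=C\c1ccc(OCCCN(C)C)cc1)=S)<-[C]1N(C=CN1c1c(cccc1C)C)c1c(cccc1C)C>>[Cu:4](<-[C]1N(C=CN1c1c(cccc1C)C)c1c(cccc1C)C)[CH2:3][CH2:1]CN1C(=O)/C(=C/c2ccc(cc2)OCCCN(C)C)SC1=S`. At the start Cu4 holds a dixylyl imidazolylidene carbene. I also find H4 on Cu4, and the alkene C1-C3 held side-on. That alkene is an allyl group on the ring nitrogen, with C3 as its end carbon and C1 as its inner carbon.

What happens here is the shift of a hydride from copper to the inner carbon of a bound alkene. In the drawing C1-H4 forms, and Cu4-H4 and Cu4-C1 break. The energies and geometries were produced by OrbMol v2 (a neural network potential); the potential was trained to reproduce ωB97M-V/def2-TZVPD, and geometries and energies carry a correction from a small network, which learned at that level from related steps but from none that leave copper on the end carbon.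

Now my questions. Who chose C1 as the carbon that takes H4? The direction of addition was set by the drawing and not found by the calculation, and the direction with Cu4 on C1 is not covered here. Did any other group get a try? No other reactive group of the molecule was tested. Which spin state do I take? The complex was taken as a singlet throughout.

How far has H4 travelled at the transition state? Before the step Cu4-H4 is 1.56 Å, at the saddle point 1.64 Å. C1-H4 is 1.56 Å at the transition state. Does Cu4 let go of C1 by then? Cu4-C1 is 2.03 Å before the step and 2.04 Å in the transition state. What happens to the alkene link? C1-C3 is 1.39 Å before the step and 1.45 Å in the transition state.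

After the step I read a new picture: Cu4 sits on C3, C3 is a methylene, and H4 sits on C1. No bond lengths are given for the end, as too few were checked.

Now the energies. The measure is gas-phase electronic energy, from the first minimum. The step asks for a climb of 12.5 kcal/mol to the saddle point. One starting conformer underlies the barrier. How does the end compare with the start? Counted from the start, the final form is 25.3 kcal/mol lower. The profile also holds a return barrier of 37.8 kcal/mol. Zero-point energy is not part of the electronic energies, while a hydrogen moves in this step.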